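`COC(=O)c1ccc([C@H:3]2[CH:1]=[CH:4][CH2:5][S@@:2](=O)[O:8]2)cc1`

The bonds at stake are C5-S2 and C3-O8, in this reaction: `COC(=O)c1ccc([C@H:3]2[CH:1]=[CH:4][CH2:5][S@@:2](=O)[O:8]2)cc1>>COC(=O)c1ccc(/[CH:3]=[CH:1]/[CH:4]=[CH2:5])cc1.O=[S:2]=[O:8]`. The step drawn here, read from left to right, is a retro-hetero-Diels-Alder loss of sulfur dioxide from a sultine to a diene.

The starting material is a six-membered ring of four carbons, one sulfur and one oxygen. C3 is the benzylic carbon. It carries one hydrogen and a benzene ring, and that benzene ring has a methyl ester at its para position. C3 is bonded to O8 on one side and to C1 on the other. C1 and C4 are the two alkene carbons of the ring, each with one hydrogen. C4 leads to C5, a methylene, and C5 is bonded to S2. S2 closes the ring through O8 and also carries a second oxygen outside the ring, drawn as a double bond. Both C3 and S2 are stereocentres as drawn.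

Two ring bonds break in this step: C5-S2 breaks and C3-O8 breaks. C4-C1 drops to a single bond. C5-C4 rises to a double bond, C1-C3 rises to a double bond, and O8-S2 rises to a double bond. What is new is an open four-carbon diene, its C1-C3 double bond drawn trans, with the aryl group and one hydrogen on C3 and a terminal methylene at C5, and beside it sulfur dioxide, with S2 double-bonded to both oxygens.

B3LYP-D3(BJ)/def2-SVP, gas phase, for energies, geometries and harmonic frequencies alike; in this class one molecule passes through the saddle point, and both barriers count from the reactant at its lowest located minimum. At absolute zero the vibrations still hold energy, the zero-point energy; its change up to the saddle point corrects the electronic barrier. The electronic barrier of this step, 16.5 kcal/mol, becomes 14.9 kcal/mol with zero-point energy: the correction amounts to -1.6 kcal/mol. Counted over 324 of the class's steps, the correction has a median of -1.7 kcal/mol; the middle four fifths reach from -1.9 kcal/mol to -1.5 kcal/mol; the step told here lies inside that range. Taking 1.7 kcal/mol off the electronic barrier of each of these steps gave the one with zero-point energy to within 0.2 kcal/mol in at least four cases in five: the margin to keep. The rule's answer for this step is 14.8 kcal/mol, the calculated barrier 14.9 kcal/mol; they part by 0.1 kcal/mol: inside the margin.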